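How far has this ring come apart by the time the step reaches its transition state? We write the step on the board: `CCC(=O)[C:1]1=[CH:5][C@H:2](OC)[C:9]1=O>>CCC(=O)[C:1](/[CH:5]=[CH:2]\OC)=[C:9]=O`.

The step drawn here, read from left to right, is an electrocyclic ring opening of a cyclobutenone to a vinylketene.

We read the left side slowly. The ring has four atoms, C1, C5, C2 and C9. C9 carries the ring carbonyl oxygen, C1 carries the propanoyl group, C2 carries the methoxy group and a hydrogen, and C1 and C5 share the ring double bond. On the right the ring is gone: C9 is the central carbon of the ketene, and C1 holds both the propanoyl group and a two-carbon chain, C5 and C2, that ends in the methoxy group.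

As drawn, one bond breaks, C9-C2. Around it, C1-C5 drops to a single bond, while C5-C2 and C9-C1 each rise to a double bond. That leaves us three questions. How long is C9-C2 at the transition state? Do the three neighbouring bonds keep pace with it? And which end of the parting bond takes up charge?

The charges are IAO charges and the bond orders are of Wiberg's kind, in the IAO basis, at B3LYP-D3(BJ)/def2-SVP. The optimised reactant has C9-C2 measuring 1.58 Å at the reactant end of the path, and the transition state has C9-C2 measuring 2.06 Å at the transition state. That same structure carries a C9-C2 bond order of 0.44. C9-C2 has covered 52% of the way to its product bond order. For the three neighbouring bonds, the transition state has a C9-C1 bond order of 1.24, a C5-C2 bond order of 1.28 and a C1-C5 bond order of 1.40. Where does this structure lie between the two ends of the path? This is a central transition state.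

Now the charges at the two ends of the parting bond. We begin with 0.36 e on C9 at the reactant end of the path, then 0.39 e on C9 at the transition state. At the other end we have 0.04 e on C2 at the reactant end of the path, then -0.01 e on C2 at the transition state.

How high is the climb, and where does the step end? Unless the sentence names something else, read every energy as enthalpy at ωB97M-V/def2-TZVP on geometries from B3LYP-D3(BJ)/def2-SVP in the gas phase and every barrier as measured from the minimum at the reactant end of the path. The calculation gives a 30.6 kcal/mol barrier above the minimum at the reactant end of the path, in enthalpy at ωB97M-V/def2-TZVP//B3LYP-D3(BJ)/def2-SVP in the gas phase. The step closes with a -13.2 kcal/mol reaction energy between the minima at the two ends of the path, in enthalpy at ωB97M-V/def2-TZVP//B3LYP-D3(BJ)/def2-SVP in the gas phase.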